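`CCC[C@@H:5]([CH3:6])[Se@@:4](C)=[O:2]>>CCC[CH:5]=[CH2:6].C[Se:4][OH:2]`

`C[Se@:4]([C@@H:5](C#N)[CH3:6])=[O:2]>>N#C[CH:5]=[CH2:6].C[Se:4][OH:2]`

One class holds both reactions shown: taken from left to right as drawn, either one is a selenoxide syn elimination.

Both the 2-pentyl member and the 1-cyanoethyl member have the same five reacting atoms: O2, H6, Se4, C5 and C6. On the left-hand side of each stands one molecule, a selenoxide in which Se4 is bonded to O2 and to C5, and C5 is bonded to C6, the methyl carbon that carries H6. On the right-hand side of each stand two molecules: an alkene with C5 and C6 as its double-bond carbons, and a small selenium compound in which O2 links Se4 and H6. The right-hand side has the new bond H6-O2, and C6-C5 rises to a double bond. H6-C6 and C5-Se4 are gone, and Se4-O2 drops to a single bond. The one group that is changed sits on C5, an atom whose bonds change, on both sides: the 2-pentyl member has a propyl group there, the 1-cyanoethyl member a cyano group.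

The four numbers rest on the structures optimised at B3LYP-D3(BJ)/def2-SVP; gas phase and electronic energy are common to the four reaction energies; lower means further towards the negative; at 1.0 kcal/mol or less apart, two reaction energies are too close to call; either member's reaction energy is a difference between the separate, relaxed molecules of the two sides: right-hand side less left-hand side.

At B3LYP-D3(BJ)/def2-SVP, 4.1 kcal/mol is computed as the reaction energy of the 2-pentyl member, 2.5 kcal/mol as that of the 1-cyanoethyl member; the difference comes to 1.6 kcal/mol, and the lower value belongs to the 1-cyanoethyl member.

Taken at ωB97M-V/def2-TZVP, the reaction energy is 3.0 kcal/mol in the 2-pentyl member's case and 2.3 kcal/mol in the 1-cyanoethyl member's: a difference of 0.7 kcal/mol, too close to call.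

On paper, the 1-cyanoethyl member's reaction forwards and the 2-pentyl member's backwards add up to an exchange, whose energy is the 1-cyanoethyl member's reaction energy less the 2-pentyl member's.

The step from B3LYP-D3(BJ)/def2-SVP to ωB97M-V/def2-TZVP changes the reaction energy of the 2-pentyl member by -1.1 kcal/mol and that of the 1-cyanoethyl member by -0.2 kcal/mol; the difference reads -1.6 kcal/mol at B3LYP-D3(BJ)/def2-SVP and -0.7 kcal/mol at ωB97M-V/def2-TZVP and so changes by 0.9 kcal/mol.

For 60 pairs from 61 reactions of the class, this change of level shifts a reaction energy by 0.5 kcal/mol and the difference within a pair by 0.6 kcal/mol, median sizes; in eight pairs out of ten the difference changes by at most 1.5 kcal/mol; a lower member is named at B3LYP-D3(BJ)/def2-SVP in 45 pairs; at ωB97M-V/def2-TZVP that member stays lower in 36, gives way in none, and the call is too close in 9; this pair is part of that count.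

Looking ahead to the next pair of this class, take the difference as it stands at B3LYP-D3(BJ)/def2-SVP and use that value at ωB97M-V/def2-TZVP: eight pairs out of ten stay within 1.5 kcal/mol; the lower member stays the lower in 36 of 45 pairs that can be ranked; for a single reaction energy the median shift, 0.5 kcal/mol, is not above the 0.6 kcal/mol by which a difference changes; the accuracy of either level is not what these counts test.

For this pair the rule is off by 0.9 kcal/mol, a miss within the 1.5 kcal/mol that covers eight pairs in ten; the 1-cyanoethyl member lies lower at B3LYP-D3(BJ)/def2-SVP, while at ωB97M-V/def2-TZVP no lower member can be named.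

How often such an estimate holds was counted on some computed cases of the class; for further cases it may hold less often.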